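`COc1ccc([CH:1]=[N+:8]=[N-:4])cc1.Cl[C:9]#[CH:6]`

Notes to self on what "the barrier" means for this cycloaddition. The ring in which the bonds change has five atoms: C1, N8 and N4 from the diazo compound `COc1ccc([CH:1]=[N+:8]=[N-:4])cc1`, plus C6 and C9 from the chloroalkyne `Cl[C:9]#[CH:6]`. C1 carries the methoxyphenyl ring and one hydrogen, N4 is the terminal nitrogen with the formal negative charge, and N8 between them has the formal positive charge. On the alkyne side, C9 bears the chlorine and C6 the hydrogen.

Reading the product `COc1ccc([C@H:1]2[N:8]=[N:4][CH:6]=[C:9]2Cl)cc1` against the reactants: two bonds form. C1-C9 forms, and N4-C6 forms. This joins the benzylic carbon to the chlorinated carbon and the terminal nitrogen to the unsubstituted alkyne end. Inside the ring, C1-N8 drops to a single bond, and the alkyne bond between C9 and C6 ends as a double bond in the drawn product. The formal charges on the two nitrogens are gone in the product, and C1 is now a stereocentre.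

Questions to keep apart. How high is the saddle point? Counted from where? And how does the answer depend on the method and the medium, with the geometries kept as they are?

Convention for these notes: energies are given in electronic energy at ωB97M-V/def2-TZVP//B3LYP-D3(BJ)/def2-SVP in the gas phase, unless something else is named, and a barrier is counted from the separated molecules.

With that zero, the saddle point stands as a 14.5 kcal/mol barrier in electronic energy above the separated molecules at ωB97M-V/def2-TZVP//B3LYP-D3(BJ)/def2-SVP in the gas phase.

Starting point of the count. The two partners also form a complex ahead of the saddle point, and that complex is a legitimate zero of its own. From there the calculation gives an 18.7 kcal/mol barrier in electronic energy above the complex of the two partners at ωB97M-V/def2-TZVP//B3LYP-D3(BJ)/def2-SVP in the gas phase. Same saddle point, other number, so always write down the zero next to the value. At the level of the geometry itself, counted from the complex of the two partners the barrier in electronic energy at B3LYP-D3(BJ)/def2-SVP in the gas phase is 5.7 kcal/mol higher than counted from the separated molecules. The depth of the complex is no sharp number here: in a double-zeta basis close partners borrow each other's basis functions, and that lowers both the complex and the transition state by a few kcal/mol against the separated molecules.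

Level of theory. Same geometries throughout, only the single-point method changes: keeping the structures of the saddle point and of the minima on both sides as B3LYP-D3(BJ)/def2-SVP gave them, the barrier in electronic energy above the separated molecules in the gas phase is 10.9 kcal/mol at B3LYP-D3(BJ)/def2-SVP, 13.0 kcal/mol at M06-2X/6-31G(d), 12.5 kcal/mol at PBE0-D3(BJ)/def2-TZVP and 14.5 kcal/mol at ωB97M-V/def2-TZVP. Against the geometry's own level, going from B3LYP-D3(BJ)/def2-SVP to M06-2X/6-31G(d)//B3LYP-D3(BJ)/def2-SVP, in electronic energy in the gas phase, raises the barrier, counted from the separated molecules, by 2.1 kcal/mol. Likewise, going from B3LYP-D3(BJ)/def2-SVP to PBE0-D3(BJ)/def2-TZVP//B3LYP-D3(BJ)/def2-SVP, in electronic energy in the gas phase, raises the barrier, counted from the separated molecules, by 1.7 kcal/mol.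

Medium, taken as the closing item. What does a continuum do to the barrier? For acetonitrile in one model, going from the gas phase to a conductor-like polarizable continuum model of acetonitrile at B3LYP-D3(BJ)/def2-SVP, in electronic energy, moves the barrier, counted from the separated molecules, by 0.8 kcal/mol, which counts as about the same. In the other acetonitrile model, going from the gas phase to the SMD (solvation model based on density) continuum model of acetonitrile at B3LYP-D3(BJ)/def2-SVP, in electronic energy, moves the barrier, counted from the separated molecules, by 0.3 kcal/mol, which counts as about the same. For toluene, going from the gas phase to a conductor-like polarizable continuum model of toluene at B3LYP-D3(BJ)/def2-SVP, in electronic energy, moves the barrier, counted from the separated molecules, by 0.4 kcal/mol, which counts as about the same. And finally, going from the gas phase to the SMD (solvation model based on density) continuum model of toluene at B3LYP-D3(BJ)/def2-SVP, in electronic energy, moves the barrier, counted from the separated molecules, by 0.1 kcal/mol, which counts as about the same.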